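Notes to self on the addition that takes `[CH:2]#[N+:9][O-:1]` and `CO[C:4]1=[CH:8]CCCC1=O` to `CO[C@@]12C=NO[C@@H]1CCCC2=O`.

On seeing the structures, the forecaster thought of a cycloaddition in one stage. It reasoned that the dipole would add across the ring's carbon-carbon double bond from one side. The forecaster judged the asked-for orientation to be the less comfortable one. It reasoned that the dipole carbon would have to approach a carbon already carrying both the methoxy group and the ketone carbon, and that making a quaternary centre there should cost energy. The forecaster argued that no electronic bias would pay this back, since the methoxy push and the ketone pull should blunt each other. From this it expected a barrier above that of an unencumbered addition of this kind, and it expected the starting complex to be a shallow well. For the geometry, the forecaster pictured the carbon-carbon contact as somewhat more developed than the carbon-oxygen contact. It thought that the substitution at the methoxy carbon should stretch the carbon-carbon contact a little, while the oxygen end would stay the longer of the two. The forecaster reasoned that both partial bonds would still be long and the dipole only somewhat bent, so it guessed a central transition state.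

Now the bookkeeping, read off the drawings. C2-C4 forms and O1-C8 forms. C4-C8 drops to a single bond, C2-N9 drops from a triple to a double bond, and the product is an isoxazoline ring fused to the cyclohexanone. For naming, partner A is `[CH:2]#[N+:9][O-:1]`, which bears O1, C2 and N9, and partner B is `CO[C:4]1=[CH:8]CCCC1=O`, which bears C4 and C8. At the saddle point the reacting atoms O1, C2, N9, C4 and C8 make a ring of five atoms.

Geometry comes next. The optimised saddle point has a C2-C4 distance of 2.13 Å at the transition state. On this contact, the forecast of 2.20 Å for C2-C4 came out 0.07 Å too long, which counts as a hit. The oxygen end shows an O1-C8 distance of 2.26 Å. The forecast of 2.35 Å for O1-C8 came out 0.09 Å too long, which counts as a hit.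

Then the energy. Convention for my own later reading: what follows is electronic energy at ωB97M-V/def2-TZVP on geometries from B3LYP-D3(BJ)/def2-SVP in the gas phase wherever nothing else is named, with each barrier counted from the complex of the two partners. The climb comes out as a 25.8 kcal/mol barrier in electronic energy above the complex of the two partners at ωB97M-V/def2-TZVP//B3LYP-D3(BJ)/def2-SVP in the gas phase. The blind forecast of 18.0 kcal/mol for the barrier in electronic energy above the complex of the two partners at ωB97M-V/def2-TZVP//B3LYP-D3(BJ)/def2-SVP in the gas phase came out 7.8 kcal/mol too low.

To see where the cost sits, I split the saddle point into its two pieces. Bending the dipole takes 25.6 kcal/mol of electronic energy to distort partner A into its transition-state shape at B3LYP-D3(BJ)/def2-SVP in the gas phase. The enone needs 7.3 kcal/mol of electronic energy to distort partner B into its transition-state shape at B3LYP-D3(BJ)/def2-SVP in the gas phase. Against these stands an electronic interaction energy of -19.6 kcal/mol between the two distorted partners at the transition state at B3LYP-D3(BJ)/def2-SVP in the gas phase.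

The remaining question is how far along the path the saddle point lies. One definition beforehand: by bond order is meant the Wiberg bond order in the IAO basis, by charge the IAO charge, at B3LYP-D3(BJ)/def2-SVP. In the calculation C2-C4 has made 34% of its change in bond order at the transition state, and O1-C8 has made 29% of its change in bond order. As a single figure, on average the two forming bonds stand at 32% of their change in bond order. Regarding the position of the saddle point, the blind forecast that the transition state would be central does not hold: the saddle point is early.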